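`C=C/[CH:9]=[C:7](CC)\[CH:6]=[CH:4]/[CH3:5]>>C=C[CH2:9]/[C:7](CC)=[CH:6]\[CH:4]=[CH2:5]`

`C=C/[CH:9]=[C:7](c1ccc(Cl)cc1)\[CH:6]=[CH:4]/[CH3:5]>>C=C[CH2:9]/[C:7](c1ccc(Cl)cc1)=[CH:6]\[CH:4]=[CH2:5]`

The two reactions shown share their class: either one, taken from left to right as drawn, is a [1,5]-sigmatropic hydrogen shift.

Both members share one open chain of reacting atoms, running C9, C7, C6, C4, C5, with a vinyl group on C9 at one end and H5 on C5 at the other. On the left-hand side of each reaction stands a triene: C9 is double-bonded to C7, C7 is single-bonded to C6, C6 is double-bonded to C4, and C5 is a methyl end carrying H5. On the right-hand side, C9 is a methylene carrying H5 between the vinyl group and C7, C7 is double-bonded to C6, and C4 is double-bonded to C5, a methylene end. H5-C9 forms and H5-C5 breaks. C5-C4 rises to a double bond, C6-C7 rises to a double bond, C4-C6 drops to a single bond, and C7-C9 drops to a single bond. The one group that changes stands on C7: an ethyl group in the ethyl member, a 4-chlorophenyl group in the 4-chlorophenyl member. On each side it sits right on C7, an atom whose bonds change, next to C9 and three bonds along the chain from C5.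

The four numbers rest on the structures optimised at B3LYP-D3(BJ)/def2-SVP, on which the harmonic frequencies are computed at the same level; reaction energies are ranked with their signs, the more negative being the lower, and not ranked at 1.0 kcal/mol or less apart; the reaction energies compared come from the single level B3LYP-D3(BJ)/def2-SVP, for the gas phase; for both members the reaction energy is taken between the reactant and the product, each at its lowest located minimum, right-hand side less left-hand side; zero-point correction means adding, for each molecule, the energy that its harmonic vibrations keep at absolute zero.

The ethyl member has a reaction energy of 4.3 kcal/mol in electronic energy, the 4-chlorophenyl member one of 5.7 kcal/mol; the difference comes to 1.4 kcal/mol, and the lower value belongs to the ethyl member.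

In the zero-point-corrected energy, 4.4 kcal/mol is computed as the reaction energy of the ethyl member, 5.9 kcal/mol as that of the 4-chlorophenyl member, so that the ethyl member lies 1.5 kcal/mol lower.

Run the 4-chlorophenyl member's reaction forwards and the ethyl member's backwards, on paper: the energy of that exchange is the 4-chlorophenyl member's reaction energy less the ethyl member's.

The ethyl member's reaction energy shifts by +0.1 kcal/mol between electronic energy and the zero-point-corrected energy; the 4-chlorophenyl member's shifts by +0.2 kcal/mol; the difference between the two changes by 0.1 kcal/mol, from +1.4 kcal/mol to +1.5 kcal/mol.

For this class the count runs over 146 pairs, which draw on 105 reactions: a reaction energy shifts by 0.2 kcal/mol in the median, a difference by 0.1 kcal/mol (sizes only); eight in ten differences change by 0.2 kcal/mol at most; ranking is possible in electronic energy for 81 pairs: in the zero-point-corrected energy the ranking comes out the same in 74, opposite in none, too close to call in 7; that count includes this pair.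

On a further pair from this class, the difference in electronic energy is kept as the estimate in the zero-point-corrected energy, with 0.2 kcal/mol either way covering eight cases out of ten; in 74 of the 81 ranked pairs the lower member stays the same; for a single reaction energy the median shift is 0.2 kcal/mol, two times the difference's 0.1 kcal/mol or more; what is measured is the change of the kind of energy, not the error of the harmonic treatment.

This pair's own difference changes by 0.1 kcal/mol between the two settings, within the rule's 0.2 kcal/mol; the ranking is the same both times: the ethyl member lies lower in electronic energy and in the zero-point-corrected energy.

How often such an estimate holds was counted on some computed cases of the class; for further cases it may hold less often.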